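Let us start at the board with the structures: `FC(F)[C:6]#[N+:5][S-:2].C/[CH:9]=[N:8]/c1ccc(F)cc1>>C[C@H:9]1[S:2][N:5]=[C:6](C(F)F)[N:8]1c1ccc(F)cc1`. On the left, a difluoromethyl group sits on C6, and C6 is triply bonded to N5, which carries S2; the formal plus stands on N5 and the formal minus on S2. On the right, C9 carries a methyl group and a hydrogen, and N8 carries an aryl ring with a fluorine para to the nitrogen. Partner A is `FC(F)[C:6]#[N+:5][S-:2]`, which bears S2, N5 and C6, and partner B is `C/[CH:9]=[N:8]/c1ccc(F)cc1`, which bears N8 and C9.

As drawn, from left to right, this step is a 1,3-dipolar cycloaddition of a nitrile sulfide to an imine.

Two bonds form, C6-N8 and S2-C9. N8-C9 drops to a single bond, and C6-N5 is drawn triple on the left and double on the right. The product is drawn with a five-membered ring. What we want to know: how far apart are the reacting atoms at the saddle point, how far has each new bond come, and which partner gives electrons?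

We begin with distances. The optimised transition state has C6-N8 at 1.98 Å and S2-C9 at 2.98 Å at the transition state. In the closed ring we find a C6-N8 distance of 1.39 Å at the product end of the path and an S2-C9 distance of 1.86 Å.

Now the bonding itself. By bond order is meant the Wiberg bond order in the IAO basis, by charge the IAO charge, at B3LYP-D3(BJ)/def2-SVP. At the saddle point the calculation has a bond order of 0.34 for C6-N8 at the transition state and a bond order of 0.17 for S2-C9. C6-N8 has made 30% of its change in bond order, and S2-C9 has made 17% of its change in bond order. The two drawn multiple bonds stand at a bond order of 2.18 for C6-N5 and a bond order of 1.67 for N8-C9. The transition state is early.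

Which way does charge flow? Partner B has given up 0.13 e of charge at the transition state, and partner A has taken up 0.13 e of charge at the transition state. On the orbital side, the gap from the HOMO of partner A to the LUMO of partner B at B3LYP-D3(BJ)/def2-SVP, 5.6 eV, is larger than the gap from the HOMO of partner B to the LUMO of partner A at B3LYP-D3(BJ)/def2-SVP, 4.7 eV.

Before we turn to energies, we fix our convention: the level is ωB97M-V/def2-TZVP//B3LYP-D3(BJ)/def2-SVP in the gas phase and the energies are given in electronic energy, unless something else is named; a barrier is counted from the complex of the two partners. What does it cost to bend each partner into shape? Here the electronic distortion energy of partner B at B3LYP-D3(BJ)/def2-SVP in the gas phase, 1.6 kcal/mol, is smaller than that of partner A, 14.7 kcal/mol. Against that cost stands an electronic interaction energy of -21.3 kcal/mol between the two distorted partners at the transition state at B3LYP-D3(BJ)/def2-SVP in the gas phase.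

How high is the climb? The step has a barrier of 9.6 kcal/mol in electronic energy above the complex of the two partners at ωB97M-V/def2-TZVP//B3LYP-D3(BJ)/def2-SVP in the gas phase. And where does it end? For the whole step we have a reaction energy in electronic energy between the minima at the two ends of the path at ωB97M-V/def2-TZVP//B3LYP-D3(BJ)/def2-SVP in the gas phase that comes to -40.4 kcal/mol.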